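`CCC/[C:3](C)=[S+:1]/[O-:4].CC[C:8]#[C:7]C`

The bonds to make are C3-C8 and O4-C7, in `CCC/[C:3](C)=[S+:1]/[O-:4].CC[C:8]#[C:7]C>>CCC[C@:3]1(C)[S:1][O:4][C:7](C)=[C:8]1CC`. Nothing is drawn as broken outright. C3-S1 is drawn as a double bond on the left and drops to a single bond on the right. C8-C7 is drawn as a triple bond on the left and drops to a double bond on the right. S1 and O4 stay joined on both sides of the arrow.

As a synthetic chemist, I look at the sulfur partner next. C3 carries a methyl group and a propyl group and is double-bonded to S1. S1 carries a formal positive charge, and O4, on S1, carries a formal negative charge. So the chain C3, S1, O4 has a carbon at one end and an oxygen at the other, and these two end atoms are the ones that pick up new bonds. The other partner is an internal alkyne: C7 bears a methyl group and C8 bears an ethyl group. The drawing fixes the pairing: C3 goes to the ethyl-bearing C8, and O4 goes to the methyl-bearing C7.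

Walk round the product: C3, S1, O4, C7, C8 and back to C3, a five-membered ring. The formal charges are gone, and S1 is a neutral sulfur with two single bonds, one to C3 and one to O4. C7 and C8 share a double bond inside the ring, and each keeps its alkyl group. C3 ends with four different groups on it, methyl, propyl, S1 and C8, and the product is drawn as one configuration at that carbon. At the saddle point the reacting atoms form a ring of five atoms. What I want to know now is how high that pass is.

No structure was relaxed in a solvent: each number there rests on single points at the gas-phase geometries and is set against the gas phase; energies are electronic, at B3LYP-D3(BJ)/def2-SVP, the barrier counted from the complex of the two partners; 0.5 kcal/mol or less counts as about the same. For closing this ring the calculation finds a barrier of 23.5 kcal/mol in the gas phase. In the conductor-like model acetonitrile raises the barrier by 1.8 kcal/mol and toluene raises it by 1.0 kcal/mol. O4 is the atom that ends up between S1 and C7 in the ring. In SMD acetonitrile raises the barrier by 2.0 kcal/mol and toluene raises it by 1.3 kcal/mol. The conductor-like model and SMD lie within 0.5 kcal/mol of each other in the barrier, for each solvent. By charge is meant the IAO charge. The labelled atoms are C3, S1 and O4 of the sulfur partner and C7 and C8 of the alkyne, where C3-C8 and O4-C7 form, C3-S1 drops to a single bond and C8-C7 drops to a double bond. Signs aside, the labelled atoms bear 0.37 e less charge at the transition state than at the reactant end of the path. In every 100 steps computed alike whose labelled atoms bear over 0.10 e less charge, signs aside, at the transition state, acetonitrile in the conductor-like model lowers the barrier in 31, raises it in 34 and leaves it about the same in 35: this step belongs to the 34 with the higher barrier; in SMD acetonitrile raises this step's barrier. Oxidised sulfur needs a larger basis than def2-SVP. B3LYP-D3(BJ)/def2-SVP puts this step's gas-phase barrier too low: on the same geometries ωB97M-V/def2-TZVP gives 30.6 kcal/mol.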